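The forecaster's first thought on seeing `O=[C:9]1[CH2:2][C@H:8]2N[C@@H:3]12` was that C8-C3 should be the weak point of the molecule. The drawn structure has a four-membered ring of C9, C2, C8 and C3, with a carbonyl oxygen on C9, and a three-membered ring with nitrogen built on the C8-C3 edge. C8-C3 is therefore shared by both rings. The product is `O=[C:9]=[CH:3]N[CH:8]=[CH2:2]`. To get there, C9-C2 breaks and C8-C3 breaks, while C9-C3 rises to a double bond and C2-C8 rises to a double bond. The nitrogen stays attached to C3 and C8 and ends up as the link between the two unsaturated ends. The four reacting atoms are the four-membered ring itself.

Notes on the forecaster's reasoning. The forecaster reasoned that opening the shared bond would let the nitrogen lone pair spread over C8 and C3. It therefore expected this bond to be stretched further at the saddle point than its partner. The forecaster thought that C9-C2 would hold back, since its cleavage would only pay once the cumulated unit on C9 was close to complete. For the height of the climb, the forecaster argued that opening two small rings should bring the cost down from that of a plain four-membered ketone, and that the lone pair should help as well. With one bond expected to be well stretched and the other only somewhat, the forecaster judged that the transition state would be central.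

Now the calculation, geometry before energy. The starting minimum has a C9-C2 distance of 1.56 Å at the reactant end of the path and a C8-C3 distance of 1.52 Å. At the saddle point the calculation gives 1.88 Å for C9-C2 and 2.04 Å for C8-C3 at the transition state. A convention to keep in mind for what comes next: by bond order is meant the Wiberg bond order in the IAO basis, by charge the IAO charge, at B3LYP-D3(BJ)/def2-SVP. The calculation finds C9-C2 with a bond order of 0.53 at the transition state and C8-C3 with a bond order of 0.26. On the sequence, along the path C9-C2 lags behind C8-C3, and the path runs in one stage. For the position of the saddle point, the two breaking bonds have made 58% of their change in bond order on average at the transition state. The mode itself has a single imaginary frequency of 405i cm-1, and of the stretching of the two breaking bonds in the imaginary mode, C9-C2 makes up 93%.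

Then the energies, with their convention: unless something else is named, an energy here is an electronic energy at ωB97M-V/def2-TZVP on geometries from B3LYP-D3(BJ)/def2-SVP in the gas phase, and a barrier is counted from the minimum at the reactant end of the path. The calculation gives a barrier of 29.2 kcal/mol in electronic energy above the minimum at the reactant end of the path at ωB97M-V/def2-TZVP//B3LYP-D3(BJ)/def2-SVP in the gas phase. Across the path it gives a reaction energy of -2.1 kcal/mol in electronic energy between the minima at the two ends of the path at ωB97M-V/def2-TZVP//B3LYP-D3(BJ)/def2-SVP in the gas phase.

Verdicts, item by item. On the bond next to the carbonyl: the blind forecast of 1.95 Å for C9-C2 at the transition state came out 0.07 Å too long, which counts as a hit. On the shared bond: the forecast of 2.20 Å for C8-C3 came out 0.16 Å too long. On the place of the saddle point along the path: the blind forecast that the transition state would be central holds: the transition state is central. On the climb: the blind forecast of 32.0 kcal/mol for the barrier in electronic energy above the minimum at the reactant end of the path at ωB97M-V/def2-TZVP//B3LYP-D3(BJ)/def2-SVP in the gas phase came out 2.8 kcal/mol too high.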